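The reactant end of the path holds two ions, the anion `[F-:6]` and the cation `C[S@+:8](CC1CC1)[CH3:2]`. F6 carries the negative formal charge and is bonded to nothing. S8 carries the positive formal charge and binds three carbon atoms: the labelled methyl carbon C2, a second methyl carbon, and the methylene carbon of a cyclopropylmethyl group, whose ring has three members. The two formal charges cancel across the pair. The reaction as drawn is `[F-:6].C[S@+:8](CC1CC1)[CH3:2]>>[F:6][CH3:2].C[S:8]CC1CC1`. As drawn, from left to right, this step is a bimolecular nucleophilic substitution at an onium salt by an anion. One bond forms and one breaks: F6-C2 forms, C2-S8 breaks. Every other bond of the cation, the three-membered ring included, is drawn the same on both sides of the arrow. C2 passes from S8 to F6 and bears three hydrogen atoms on both sides. The products are `[CH3:2][F:6]`, which holds C2 and F6, and `C[S:8]CC1CC1`, in which S8 keeps its other two carbon groups. S8 thus has three carbon neighbours in the cation and two in the sulfide, while F6 has none in the anion and one in its product. Neither product carries a formal charge.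

The path can now be traced from the reactant end. Here the level is B3LYP-D3(BJ)/ma-def2-SVP (with p functions on hydrogen) in a conductor-like polarizable continuum model of acetonitrile, energies are told in electronic energy and a barrier is measured from the complex of the two partners, save where something else is named; the geometries were optimised in that medium too. The bond orders are of Wiberg's kind, in the IAO basis. Attention goes to C2, with its bonds F6-C2 and C2-S8: in the calculation, the point at 4% of the stretch of the path in which the bonds change has an electronic energy at B3LYP-D3(BJ)/ma-def2-SVP (with p functions on hydrogen) in a conductor-like polarizable continuum model of acetonitrile of 10.3 kcal/mol above the complex of the two partners, with 2.35 Å for F6-C2 (bond order 0.06), 1.91 Å for C2-S8 (0.91). The path has a single stage. Where does the transition state lie? The transition state lies at 45% of the stretch of the path in which the bonds change. How high is the barrier there? The computed climb comes out as a 21.5 kcal/mol barrier above the complex of the two partners, in electronic energy at B3LYP-D3(BJ)/ma-def2-SVP (with p functions on hydrogen) in a conductor-like polarizable continuum model of acetonitrile. Beside it stands a 25.5 kcal/mol barrier above the complex of the two partners, in electronic energy at ωB97M-V/def2-TZVP//B3LYP-D3(BJ)/ma-def2-SVP (with p functions on hydrogen) in a conductor-like polarizable continuum model of acetonitrile. In terms of bond order, is this transition state early, central or late? At the transition state the two forming and breaking bonds stand, on average, at 42% of their change in bond order; under 40% counts as early and over 60% as late, so it is central; the per cent of the stretch measures something else, the place on the way. The eye returns to F6-C2 and C2-S8 at C2: on the computed path, the point at 51% of the stretch of the path in which the bonds change has an electronic energy at B3LYP-D3(BJ)/ma-def2-SVP (with p functions on hydrogen) in a conductor-like polarizable continuum model of acetonitrile of 21.2 kcal/mol above the complex of the two partners, with 1.89 Å for F6-C2 (bond order 0.40), 2.33 Å for C2-S8 (0.47). From the point at 51% of that stretch the energy has 25.2 kcal/mol yet to fall to the minimum at the product end of the path. The computed step has a reaction energy that comes to -4.0 kcal/mol between the minima at the two ends of the path, in electronic energy at B3LYP-D3(BJ)/ma-def2-SVP (with p functions on hydrogen) in a conductor-like polarizable continuum model of acetonitrile.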